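As drawn in `C[Si:3](C)(C)[N:2](c1ccccc1)[CH:4]=[O:5]>>C[Si:3](C)(C)[O:5]/[CH:4]=[N:2]/c1ccccc1`, the nitrogen N2 of the reactant carries three groups: a trimethylsilyl group through Si3, a phenyl group, and a formyl group through C4. The step drawn here, read from left to right, is a 1,3-shift of a silyl group from nitrogen to oxygen. The reactant is a formamide with no hydrogen on its nitrogen. Four atoms take part in the change: N2, Si3, C4 and O5. Si3 carries three methyl groups, and N2 is its fourth neighbour in the reactant. C4 carries one hydrogen, has a single bond to N2 as drawn, and has a double bond to O5. O5 has no other neighbour in the reactant. The phenyl group is attached to N2 through one of its ring carbons, and that ring stands outside the set of labelled atoms. One molecule is drawn on each side of the arrow, and the two structures are isomers: the same atoms, connected differently. Four bonds change. The Si3-N2 bond breaks and the new Si3-O5 bond forms. The N2-C4 bond rises to a double bond, and the C4-O5 bond drops to a single bond. No bond to hydrogen changes, and the three methyl groups stay on Si3. The product is a silyl formimidate: O5 now links Si3 and C4, N2 bears the phenyl group and the new double bond to C4, and O5 and the phenyl group are drawn trans across that double bond. Counted from the reactant at its lowest located minimum; in this class one molecule passes through the saddle point; all at B3LYP-D3(BJ)/def2-SVP in the gas phase, the geometries and harmonic frequencies too. Added here is the change in zero-point energy, the energy that a molecule's vibrations keep even at absolute zero. A correction of -0.4 kcal/mol leads from 20.2 kcal/mol in electronic energy to 19.8 kcal/mol with zero-point energy. 104 reactions counted for the class: a median correction of -0.5 kcal/mol, four in five between -0.8 kcal/mol and -0.3 kcal/mol. Taking 0.5 kcal/mol off the electronic barrier of each of these reactions gave the one with zero-point energy to within 0.3 kcal/mol in at least four cases in five: the margin to keep. What the median correction gives here, 19.7 kcal/mol, misses the computed 19.8 kcal/mol by 0.1 kcal/mol: inside the margin.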